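Two bonds have to be made in `O=[C:9]=[C:4](F)F.FC(F)[C:7]#[CH:8]>>O=[C:9]1[C:4](F)(F)[C:7](C(F)F)=[CH:8]1`: C4-C7 joins the ketene carbon bearing the two fluorines to the alkyne carbon bearing the difluoromethyl group, and C9-C8 joins the carbonyl carbon to the terminal alkyne carbon. Two drawn bonds also change: C4-C9 drops to a single bond, and C8-C7, a triple bond in `C#CC(F)F`, is a double bond in `O=C1C=C(C(F)F)C1(F)F`. The product holds a four-membered ring that carries the carbonyl group, two fluorines on one carbon and the difluoromethyl group on the neighbouring carbon. The step drawn here, read from left to right, is a [2+2] cycloaddition of a ketene with an alkyne to a cyclobutenone.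

How high is the saddle point between the two ends of this step? Which kind of energy is meant when one number is quoted for it, and from which starting point is that number counted? Throughout, unless something else is named, barriers are counted from the separated molecules and given in electronic energy, in the gas phase, at ωB97M-V/def2-TZVP//B3LYP-D3(BJ)/def2-SVP. On that footing the calculation finds a barrier of 12.1 kcal/mol at ωB97M-V/def2-TZVP//B3LYP-D3(BJ)/def2-SVP in the gas phase, in electronic energy, above the separated molecules.

Zero-point energy is the vibrational energy that every molecule keeps even in its lowest vibrational state. Including this term, the step has a barrier of 12.4 kcal/mol at ωB97M-V/def2-TZVP//B3LYP-D3(BJ)/def2-SVP in the gas phase, in electronic energy with zero-point energy, above the separated molecules. At B3LYP-D3(BJ)/def2-SVP in the gas phase, electronic energy with zero-point energy in place of electronic energy moves the barrier, counted from the separated molecules, by 0.3 kcal/mol: the two values count as about the same. The next kind is enthalpy, where the step shows a barrier of 12.0 kcal/mol at ωB97M-V/def2-TZVP//B3LYP-D3(BJ)/def2-SVP in the gas phase, in enthalpy, above the separated molecules. At B3LYP-D3(BJ)/def2-SVP in the gas phase, enthalpy in place of electronic energy moves the barrier, counted from the separated molecules, by 0.1 kcal/mol: the two values count as about the same.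

Then comes free energy, and the harmonic treatment yields a barrier of 23.7 kcal/mol at ωB97M-V/def2-TZVP//B3LYP-D3(BJ)/def2-SVP in the gas phase, in free energy (harmonic, 1 atm), above the separated molecules. At B3LYP-D3(BJ)/def2-SVP in the gas phase, free energy (harmonic, 1 atm) in place of electronic energy raises the barrier, counted from the separated molecules, by 11.6 kcal/mol. Treating the low modes after Grimme, the computed step has a barrier of 24.8 kcal/mol at ωB97M-V/def2-TZVP//B3LYP-D3(BJ)/def2-SVP in the gas phase, in free energy (low modes after Grimme, 1 atm), above the separated molecules. The standard state is the last choice in this series. The harmonic treatment now yields a barrier of 21.8 kcal/mol at ωB97M-V/def2-TZVP//B3LYP-D3(BJ)/def2-SVP in the gas phase, in free energy (harmonic, 1 M), above the separated molecules. The Grimme treatment, for its part, yields a barrier of 23.0 kcal/mol at ωB97M-V/def2-TZVP//B3LYP-D3(BJ)/def2-SVP in the gas phase, in free energy (low modes after Grimme, 1 M), above the separated molecules.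

What about the starting point of the count? The two molecules also form a complex, and this minimum at the reactant end of the path serves as a zero of its own. This zero brings a barrier of 15.0 kcal/mol at ωB97M-V/def2-TZVP//B3LYP-D3(BJ)/def2-SVP in the gas phase, in electronic energy, above the complex of the two partners. In the same way, the complex serves as the zero for a barrier of 17.5 kcal/mol at ωB97M-V/def2-TZVP//B3LYP-D3(BJ)/def2-SVP in the gas phase, in free energy (harmonic, 1 M), above the complex of the two partners. Counted from the complex of the two partners the barrier in electronic energy at B3LYP-D3(BJ)/def2-SVP in the gas phase is 5.2 kcal/mol higher than counted from the separated molecules. Keep basis-set superposition in mind: with a double-zeta basis, partners that sit close use each other's basis functions, so the complex and the saddle point both come out a few kcal/mol too low relative to the separated molecules.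

Where does the step lead? The step has a reaction energy of -70.0 kcal/mol at ωB97M-V/def2-TZVP//B3LYP-D3(BJ)/def2-SVP in the gas phase, in electronic energy, between the minima at the two ends of the path. Its counterpart is a reaction energy of -68.4 kcal/mol at B3LYP-D3(BJ)/def2-SVP in the gas phase, in electronic energy, between the minima at the two ends of the path.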